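Start with what you can read off the drawing, `C[c:9]1nc[cH:8][n:7][n:4]1.CC(C)(C)[C:6]#[CH:5]>>CC(C)(C)[c:6]1[c:9](C)nc[cH:8][cH:5]1.[N:7]#[N:4]`: what sits on the reacting atoms? On the ring, C9 carries a methyl group and C8 a hydrogen; on the alkyne, C6 carries a tert-butyl group and C5 a hydrogen. As drawn, from left to right, this step is a Diels-Alder reaction of a triazine or pyridazine with an alkyne in which dinitrogen leaves in the same kinetic step. From the saddle point the path followed at this level leads down to the aromatic ring and dinitrogen and passes the bicyclic adduct's geometry without stopping at a minimum. What are the molecules on the left? You have a triazine, a six-membered ring of three nitrogens and three carbons, and a terminal alkyne. What stands on the right? You find a pyridine, a six-membered ring of one nitrogen and five carbons, and dinitrogen. Which bonds are new? C9-C6 forms and C8-C5 forms, and these two bonds bring both alkyne carbons into the ring. Which bonds are gone? C9-N4 breaks and N7-C8 breaks. N4 and N7, neighbours in the triazine, are the two atoms of dinitrogen, joined by a triple bond. C6 and C5, joined by a triple bond in the alkyne, are neighbours in the pyridine. Where do the two groups stand in the product? The methyl group and the tert-butyl group sit on neighbouring ring carbons, C9 and C6, at the two ends of a new bond.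

Each reaction energy is taken between the separate, relaxed molecules of the two sides; both levels are run on one set of geometries, from B3LYP-D3(BJ)/def2-SVP; electronic energies in the gas phase are used throughout. This step's reaction energy is -90.6 kcal/mol at M06-2X/def2-TZVP and -91.8 kcal/mol at ωB97M-V/def2-TZVP, a shift of -1.2 kcal/mol. For this class (156 counted steps), the median shift is -1.3 kcal/mol, with eight of ten between -2.0 kcal/mol and -0.8 kcal/mol; among those counted, this step lies inside that span. For a further step in this class, the class's rule gives its reaction energy at ωB97M-V/def2-TZVP as the one at M06-2X/def2-TZVP less 1.3 kcal/mol, give or take 0.7 kcal/mol, that span's farthest reach from its median; the margin tells how well the one level can stand in for the other in this class, not how accurate either is. This step by the rule: -90.6 kcal/mol less 1.3 kcal/mol comes to -91.9 kcal/mol, against -91.8 kcal/mol at ωB97M-V/def2-TZVP; the difference, 0.1 kcal/mol, is inside the margin.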